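A: In `C[C@@H:8]1[CH:4]=[C:7](C=O)[O:5]1>>C/[CH:8]=[CH:4]/[C:7](C=O)=[O:5]` the bond to break is O5-C8. O5-C7 rises to a double bond, C4-C8 rises to a double bond, and C7-C4 drops to a single bond.

B: What sits on those atoms?

A: The reactant is a four-membered ring. A methyl group stands on C8, a formyl group stands on C7, and C4 carries one hydrogen.

A: As drawn, from left to right, this step is a four-electron ring opening of a 2H-oxete.

B: Then start with the bond that breaks. How far has it stretched at the saddle point?

A: The optimised structures have O5-C8 at 1.48 Å at the reactant end of the path and O5-C8 at 1.98 Å at the transition state.

B: And how far has each of the four bonds come there?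

A: By bond order is meant the Wiberg bond order in the IAO basis, by charge the IAO charge, at B3LYP-D3(BJ)/def2-SVP. The saddle point carries an O5-C8 bond order of 0.52 at the transition state and an O5-C7 bond order of 1.32. In the carbon chain it carries a C4-C8 bond order of 1.23 and a C7-C4 bond order of 1.47. O5-C8 has covered 46% of the way to its product bond order.

B: Where does that put the saddle point between the two ends, and do the bonds change in one go or in two?

A: The transition state is central, and along the path the bonds change in one stage.

B: Does charge gather on either end of the breaking bond?

A: On the oxygen end, the calculation has O5 with a charge of -0.38 e at the reactant end of the path and O5 with a charge of -0.44 e at the transition state. On the carbon end, it has C8 with a charge of 0.12 e at the reactant end of the path and C8 with a charge of 0.12 e at the transition state.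

B: How high is the climb, and where does the step end?

A: The level is ωB97M-V/def2-TZVP//B3LYP-D3(BJ)/def2-SVP in the gas phase and the energies are given in free energy (low modes after Grimme, 1 atm), unless something else is named; a barrier is counted from the minimum at the reactant end of the path. The climb comes out as a 23.3 kcal/mol barrier in free energy (low modes after Grimme, 1 atm) above the minimum at the reactant end of the path at ωB97M-V/def2-TZVP//B3LYP-D3(BJ)/def2-SVP in the gas phase. The step closes with a -25.0 kcal/mol reaction energy in free energy (low modes after Grimme, 1 atm) between the minima at the two ends of the path at ωB97M-V/def2-TZVP//B3LYP-D3(BJ)/def2-SVP in the gas phase.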